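The trifluoromethyl member: `O=[C:9]1[O:4][C@@H:5]2[CH:1]=[CH:10][C@@:7]1(C(F)(F)F)[C:8](C(F)(F)F)=[CH:11]2>>O=[C:9]=[O:4].FC(F)(F)[c:7]1[cH:10][cH:1][cH:5][cH:11][c:8]1C(F)(F)F`. The 2-thienyl member: `O=[C:9]1[O:4][C@@H:5]2[CH:1]=[CH:10][C@@:7]1(C(F)(F)F)[C:8](c1cccs1)=[CH:11]2>>O=[C:9]=[O:4].FC(F)(F)[c:7]1[cH:10][cH:1][cH:5][cH:11][c:8]1-c1cccs1`.

The two reactions shown share their class: either one, taken from left to right as drawn, is a retro-Diels-Alder loss of carbon dioxide from the bicyclic adduct of a 2-pyrone and an alkyne.

Shared by both members: the left-hand side is one bicyclic molecule, with bridgeheads C5 and C7 joined by three two-atom bridges: C9 and O4, C10 and C1, C8 and C11. C9 carries the carbonyl oxygen, C5 a hydrogen, and C7 a trifluoromethyl group. The right-hand side is two molecules: carbon dioxide, made of C9, O4 and the carbonyl oxygen, and a benzene ring made of the six carbons C7, C10, C1, C5, C11 and C8. Two bonds break, C7-C9 and C5-O4, and no new pair of atoms is bonded on the right. In carbon dioxide, O4-C9 rises to a double bond. In the six-membered ring, C7-C10, C7-C8, C1-C5 and C5-C11, single on the left, gain double-bond character; C10-C1 and C8-C11, double on the left, become benzene ring bonds.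

The changed group sits on C8: a trifluoromethyl group in the trifluoromethyl member, a 2-thienyl group in the 2-thienyl member. On the left, C8 is a bridge carbon, double-bonded to C11 and bonded directly to C7, the bridgehead that gives up C9. The group therefore stands on an atom whose ring bonds change, next to C7, an atom of a breaking bond. On the right it is still on C8, now a benzene ring carbon beside C7 and its trifluoromethyl group.

The four reaction energies are electronic energies, computed at B3LYP-D3(BJ)/def2-SVP; a difference of 1.0 kcal/mol or less is too close to call; above that, the lower reaction energy is the more negative or less positive one; the four numbers rest on the structures optimised in the gas phase; both reaction energies are defined alike: the difference between the separate, relaxed molecules of the two sides, with the left-hand side subtracted.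

Taken in the gas phase, the reaction energy is -50.4 kcal/mol in the trifluoromethyl member's case and -49.2 kcal/mol in the 2-thienyl member's; the two differ by 1.2 kcal/mol, with the trifluoromethyl member the lower.

In a conductor-like polarizable continuum model of toluene the reaction energy of the trifluoromethyl member is -48.9 kcal/mol and that of the 2-thienyl member -47.7 kcal/mol; the trifluoromethyl member's reaction energy is the lower of the two, by 1.2 kcal/mol.

Subtracting the trifluoromethyl member's reaction energy from the 2-thienyl member's gives the energy of a formal exchange: the 2-thienyl member's reaction forwards, the trifluoromethyl member's backwards.

As the medium changes, the trifluoromethyl member's reaction energy shifts by +1.5 kcal/mol, the 2-thienyl member's by +1.5 kcal/mol: the difference stays at +1.2 kcal/mol, the same to the tenth.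

For this class the count runs over 326 pairs, which draw on 245 reactions: one reaction energy shifts by 1.6 kcal/mol and a pair's difference by 0.1 kcal/mol (median sizes); in eight pairs out of ten the difference changes by 0.3 kcal/mol at most; of 247 pairs with a lower member in the gas phase, that member is still the lower in the conductor-like model of toluene in 239, the other one in none, and the call is too close in 8; that count includes this pair.

Looking ahead to the next pair of this class, carry the difference in the gas phase over unchanged; eight times out of ten the difference in the conductor-like model of toluene lies within 0.3 kcal/mol of that; the lower member stays the lower in 239 of 247 pairs that can be ranked; the 0.1 kcal/mol of a difference compares with 1.6 kcal/mol for a reaction energy on its own: at least double; whether the continuum model is right in itself, these counts do not say.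

The rule holds exactly here: the difference is the same to the tenth at both settings; the ranking is the same both times: the trifluoromethyl member lies lower in the gas phase and in the conductor-like model of toluene.

How often such an estimate holds was counted on some computed cases of the class; for further cases it may hold less often.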